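On the left of `CC(C)c1cc[c:7]([O:1]/[CH:6]=[N:8]/C)nc1>>CC(C)c1cc[c:7]([N:8](C)[CH:6]=[O:1])nc1`, C7 is a pyridine ring carbon with the ring nitrogen beside it, and it carries O1. O1 is joined to C6, which bears one hydrogen and a double bond to N8. N8 carries a methyl group. An isopropyl group sits across the ring from C7. On the right, N8 is bonded to C7, to C6 and to its methyl group, and C6 is double-bonded to O1.

C7-N8 forms and C7-O1 breaks. O1-C6 rises to a double bond and C6-N8 drops to a single bond. The step drawn here, read from left to right, is a Chapman rearrangement.

From the structures one would expect N8 to attack C7 and the ring nitrogen to take up the negative charge that would build on the ring. The forecaster reasoned that this help should lower the barrier. The isopropyl group should do little. The forecaster expected the closed arrangement of C7, O1, C6 and N8 to keep the barrier up. It reasoned that the lost conjugation at O1 and C6 should keep it up as well.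

The forecaster reasoned that N8 should build its bond to C7 first and that C7-O1 should break only as the ring recovers. One would expect a single stage with no intermediate. The transition state should be central, midway between the two ends.

Energies are given in electronic energy at B3LYP-D3(BJ)/def2-SVP in the gas phase and a barrier is counted from the minimum at the reactant end of the path, unless something else is named. Bond orders are Wiberg bond orders in the IAO basis. The bonds to follow are C7-N8 and C7-O1. For these two bonds at C7, 26% of the way along the stretch of the path in which the bonds change, the electronic energy at B3LYP-D3(BJ)/def2-SVP in the gas phase lies 36.9 kcal/mol above the minimum at the reactant end of the path; C7-N8 measures 1.96 Å (bond order 0.31), C7-O1 measures 1.63 Å (0.67).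

Where does the transition state lie? The transition state lies at 36% of the stretch of the path in which the bonds change. The blind forecast that the transition state would be central holds: early or late is judged here by the bond orders: on average the two forming and breaking bonds have come 45% of their way at the transition state (early under 40%, late over 60%), which makes it central; the place on the way, in per cent of the stretch, is a second measure.

How high is the transition state? The calculation gives a barrier of 41.7 kcal/mol above the minimum at the reactant end of the path, in electronic energy at ωB97M-V/def2-TZVP//B3LYP-D3(BJ)/def2-SVP in the gas phase. Beside that figure stands a barrier of 39.8 kcal/mol above the minimum at the reactant end of the path, in electronic energy at B3LYP-D3(BJ)/def2-SVP in the gas phase. The blind forecast of 33.0 kcal/mol for the barrier in electronic energy above the minimum at the reactant end of the path at B3LYP-D3(BJ)/def2-SVP in the gas phase came out 6.8 kcal/mol too low.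

Do C7-N8 and C7-O1 change together or one after the other? C7-O1 and C7-N8 are about equally far along at the transition state. C7-N8 has made half of its change by 40% of the stretch of the path in which the bonds change, and C7-O1 has made half of its change by 38% of that stretch. The blind forecast that C7-N8 would change before C7-O1 along the path stays open: the calculation does not settle it.

And the shape of the path? The forecast that the path would run in one stage holds: along the path the bonds change in one stage.

Back at C7, 76% of the way along the stretch of the path in which the bonds change, the electronic energy at B3LYP-D3(BJ)/def2-SVP in the gas phase lies 5.1 kcal/mol above the minimum at the reactant end of the path; C7-N8 measures 1.51 Å (bond order 0.91), C7-O1 measures 2.23 Å (0.05).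

The path goes on beyond the point at 76% of that stretch: the energy there is still 30.0 kcal/mol above the minimum at the product end of the path. The calculation finds a -24.9 kcal/mol reaction energy between the minima at the two ends of the path, in electronic energy at B3LYP-D3(BJ)/def2-SVP in the gas phase.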